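`CC(=O)c1ccc([C:5]2=[C:9](Cl)[C:4](=[O:2])[C:10](=[O:3])[O:8]2)cc1>>CC(=O)c1ccc([C:5]([C:9](Cl)=[C:4]=[O:2])=[O:8])cc1.[C-:10]#[O+:3]`

`COC(=O)C[C:5]1=[C:9](Cl)[C:4](=[O:2])[C:10](=[O:3])[O:8]1>>COC(=O)C[C:5]([C:9](Cl)=[C:4]=[O:2])=[O:8].[C-:10]#[O+:3]`

Taken from left to right as drawn, the one reaction is a loss of carbon monoxide from a furan-2,3-dione to an alpha-oxoketene and so is the other.

The single change between the two structures is the group on C5: a 4-acetylphenyl group in the 4-acetylphenyl member, a (methoxycarbonyl)methyl group in the (methoxycarbonyl)methyl member. The rest of the drawing is shared, so one account of the bonds covers both reactions.

On the left-hand side of each reaction stands one molecule, a five-membered ring made up of O8, C5, C9, C4 and C10, with the double bond between C5 and C9. On the right-hand side stand two molecules: an open chain that ends in a ketene, and carbon monoxide, made up of C10 and O3. Two bonds break, O8-C10 and C10-C4: the ring is open and C10 stands apart from the chain. No pair of atoms is joined on the right that was unjoined on the left; the right-hand side has bonds of a new order instead. O8-C5 rises to a double bond: C5 is the ketone carbon of the chain. C4-C9 rises to a double bond, and the ketene unit runs C9, C4, O2. C10-O3 rises to a triple bond. C9-C5 drops to a single bond.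

The changed group sits directly on C5, an atom whose bonds change, on both sides of the arrow: on a ring carbon at the left, on the ketone carbon at the right. In the 4-acetylphenyl member the atom attached to C5 is a carbon of the phenyl ring, and the acetyl group stands on the opposite side of that ring, further off. In the (methoxycarbonyl)methyl member the atom attached to C5 is a methylene carbon, and the ester group is bonded to that methylene carbon, one atom further off.

Only the medium changes; the reaction energies stay electronic and at B3LYP-D3(BJ)/def2-SVP; in the solvent model no structure is relaxed again: reactants and products stand as optimised in the gas phase; two reaction energies within 1.0 kcal/mol of each other are too close to call; otherwise the more negative one is named as the lower; both reaction energies are defined alike: the difference between the separate, relaxed molecules of the two sides, with the left-hand side subtracted.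

The reaction energies in the gas phase are 28.8 kcal/mol (the 4-acetylphenyl member) and 24.3 kcal/mol (the (methoxycarbonyl)methyl member): a difference of 4.5 kcal/mol, and the (methoxycarbonyl)methyl member lies lower.

In a conductor-like polarizable continuum model of acetonitrile, 30.7 kcal/mol is computed as the reaction energy of the 4-acetylphenyl member, 26.2 kcal/mol as that of the (methoxycarbonyl)methyl member: the (methoxycarbonyl)methyl member is lower in reaction energy by 4.5 kcal/mol.

On paper, the (methoxycarbonyl)methyl member's reaction forwards and the 4-acetylphenyl member's backwards add up to an exchange, whose energy is the (methoxycarbonyl)methyl member's reaction energy less the 4-acetylphenyl member's.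

The 4-acetylphenyl member's reaction energy shifts by +1.9 kcal/mol between the gas phase and the conductor-like model of acetonitrile; the (methoxycarbonyl)methyl member's shifts by +1.9 kcal/mol: the difference stays at -4.5 kcal/mol, the same to the tenth.

From 235 reactions of this class 341 pairs were formed and counted: one reaction energy shifts by 1.7 kcal/mol and a pair's difference by 0.4 kcal/mol (median sizes); in eight pairs out of ten the difference changes by 1.0 kcal/mol at most; a lower member can be named in the gas phase in 196 pairs: in the conductor-like model of acetonitrile the same member is lower in 185, the other in 1, and the call is too close in 10; this pair was itself counted.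

Looking ahead to the next pair of this class, the difference in the gas phase serves as the estimate in the conductor-like model of acetonitrile, to within 1.0 kcal/mol eight times out of ten; the ranking is kept in 185 of 196 ranked pairs; for a single reaction energy the median shift is 1.7 kcal/mol, two times the difference's 0.4 kcal/mol or more; the 1.0 kcal/mol reflects how the differences scatter, not how accurate the continuum model is.

In this pair the difference is the same to the tenth at both settings, within the rule's 1.0 kcal/mol; and the (methoxycarbonyl)methyl member keeps the lower reaction energy from the gas phase to the conductor-like model of acetonitrile.

How often such an estimate holds was counted on some computed cases of the class; for further cases it may hold less often.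

B3LYP-D3(BJ)/def2-SVP puts the gas-phase reaction energies too high: on the same geometries ωB97M-V/def2-TZVP gives +20.1 kcal/mol for the 4-acetylphenyl member and +17.7 kcal/mol for the (methoxycarbonyl)methyl member.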